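Notes to self on this step, structures before anything else: `O=c1o[cH:9][cH:1][cH:2][c:7]1F.C1CC1[C:4]#[CH:8]>>O=C1O[C@@H:9]2[CH:1]=[CH:2][C@@:7]1(F)[CH:8]=[C:4]2C1CC1`. In `O=c1o[cH:9][cH:1][cH:2][c:7]1F`, C7 carries the fluorine and is bonded to the carbonyl carbon, while C9 carries a hydrogen and is bonded to the ring oxygen. C1 and C2 link C9 to C7 through the ring. In `[CH:8]#[C:4]C1CC1`, C4 bears the cyclopropyl group and C8 is the terminal alkyne carbon, with its one hydrogen. Two bonds form, C7-C8 and C9-C4, and the drawn product has a double bond between C1 and C2 and another between C4 and C8.

As drawn, from left to right, this step is a Diels-Alder reaction of a 2-pyrone with an alkyne.

The forecaster reasoned that the carbonyl group drained the ring, and it mistook C7 for the ring's most electrophilic carbon, though the diene end that the carbonyl group makes electrophilic is C9. It thought the cyclopropyl group made the alkyne mildly electron-rich, and it judged C8 the more nucleophilic end. From that pairing the forecaster expected C7-C8 to change ahead of C9-C4. The forecaster expected a single stage, with unequal bond formation but no intermediate. The forecaster expected a central transition state, because it reasoned that one bond would have come a good way while the other was still long. The forecaster argued that the ring would have to give up its delocalization, and it thought the supposedly matched pairing would lower that cost. The forecaster guessed a figure for the barrier from that balance.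

Now for the path, where the level is B3LYP-D3(BJ)/def2-SVP in the gas phase and the energies are given in electronic energy, unless something else is named; a barrier is counted from the complex of the two partners. For the bonds, the charges are IAO charges and the bond orders are of Wiberg's kind, in the IAO basis.

The atoms to watch are C7, C8, C9 and C4: 25% into the stretch of the path in which the bonds change, the electronic energy at B3LYP-D3(BJ)/def2-SVP in the gas phase stands at 20.9 kcal/mol above the complex of the two partners; C7-C8 is 2.33 Å long (bond order 0.16), C9-C4 is 2.42 Å long (0.15).

Where does the transition state lie? The transition state comes at 41% of the stretch of the path in which the bonds change. The blind forecast that the transition state would be central does not hold: judged by how far the bond changes have come at the transition state, 34% on average (under 40% early, over 60% late), the transition state is early; the per cent of the stretch says where it lies on the way, which is another measure.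

How high is the barrier? The calculation gives a barrier of 26.1 kcal/mol in electronic energy above the complex of the two partners at ωB97M-V/def2-TZVP//B3LYP-D3(BJ)/def2-SVP in the gas phase. Next to it stands a barrier of 24.0 kcal/mol in electronic energy above the complex of the two partners at B3LYP-D3(BJ)/def2-SVP in the gas phase. The blind forecast of 24.0 kcal/mol for the barrier in electronic energy above the complex of the two partners at B3LYP-D3(BJ)/def2-SVP in the gas phase came out exactly right, which counts as a hit.

Do C7-C8 and C9-C4 change one after the other, or as a pair? The blind forecast that C7-C8 would change before C9-C4 along the path does not hold: along the path C7-C8 and C9-C4 change together. C7-C8 is half changed at 52% of the stretch of the path in which the bonds change, and C9-C4 is half changed at 52% of that stretch.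

How many stages does the path have? The blind forecast that the path would run in one stage holds: the path has a single stage.

Back to C7, C8, C9 and C4 once more: 98% into the stretch of the path in which the bonds change, the electronic energy at B3LYP-D3(BJ)/def2-SVP in the gas phase stands at 18.1 kcal/mol below the complex of the two partners; C7-C8 is 1.65 Å long (bond order 0.90), C9-C4 is 1.61 Å long (0.93).

At 98% of that stretch the path is not yet at its end: the energy there lies 12.6 kcal/mol above the minimum at the product end of the path. The step comes out with a -30.7 kcal/mol reaction energy in electronic energy between the minima at the two ends of the path at B3LYP-D3(BJ)/def2-SVP in the gas phase.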